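Faced with `n1c2c[c:5](cc(CC)c2oc1N1CCN(C)CC1)[Cl:6].C[S-:3]>>o1c(nc2c[c:5]([S:3]C)cc(c12)CC)N1CCN(CC1)C.[Cl-:6]`, the forecaster thought that the substrate lacked activation. What happens here is an attack by an anionic nucleophile on a halogen-bearing aromatic carbon. C5-S3 forms and C5-Cl6 breaks. The substrate has a six-membered carbon ring fused to a five-membered ring that holds one nitrogen and one oxygen. The six-membered carbon ring bears the ethyl group and, on C5, the chlorine. The five-membered ring bears a six-membered ring with two nitrogens, and one of these nitrogens carries a methyl group. The methanethiolate carries its negative charge on S3.

What would the ring do with the incoming charge? The forecaster reasoned that no strong acceptor could stabilize the negative charge on the ring. It reasoned that the oxygen and the amino-substituted unit would donate electron density, and that the ethyl group would add a slight further donation. The forecaster judged the nitrogen and oxygen of the ring to offer only modest inductive help.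

What of the attacking partner? The forecaster judged the thiolate a soft and fairly weak nucleophile toward an aromatic carbon in the gas phase. It reasoned that this weakness and the poor charge stabilization would both make the attack costly.

And the geometry at the transition state? The forecaster expected the lack of activation to require substantial bond reorganization. It expected C5-Cl6 to be stretched beyond a normal aryl chloride bond. It expected C5-S3 to be partly formed and longer than a normal aryl sulfide bond.

How high is the barrier in the calculation? The origin of coordinates and energies is OrbMol v2, a neural network potential. The measure is gas-phase free energy (298 K, 1 atm, low modes after Grimme), from the complex of the two partners. For this step the calculation arrives at a barrier that comes to 23.6 kcal/mol. The blind forecast of 31.0 kcal/mol for the barrier lies 7.4 kcal/mol over the calculated value. Just one starting arrangement and conformer of the partners was followed.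

What is the balance of the whole step? It stands at a reaction energy that comes to -33.2 kcal/mol from start to end of the path, the products staying together as one complex.

How long is the new bond? The product has C5-S3 at 1.77 Å in the path's last minimum. The optimised saddle point has C5-S3 measuring 2.28 Å in the transition structure. The forecast of 2.22 Å for C5-S3 is 0.06 Å shorter than the calculated value. Wiberg bond orders and charges stem from GFN2-xTB. The transition state carries C5-S3 with a bond order of 0.44 at the saddle.

The chlorine side remains. The reactant has C5-Cl6 of length 1.75 Å at the path's reactant end. The saddle point has C5-Cl6 with a bond order of 0.86 at the saddle and C5-Cl6 measuring 1.84 Å at the saddle. The guess of 2.10 Å for C5-Cl6 is 0.26 Å longer than the calculated value. The potential approximates ωB97M-V/def2-TZVPD. One shift fitted to DFT on similar steps lowered the energy of the saddle point by three tenths of a kcal/mol.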